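The bonds that form and break are set out in this step, which starts from a rhodium hydride holding an alkene side-on: `[RhH:5]<-1(<-[C-:4]#[O+])(<-[CH:2](CCN(C2=NCCN2)c2c(Br)cccc2Br)=[CH2:3]1)(<-[P](C1CCCCC1)(C1CCCCC1)C1CCCCC1)<-[C-]#[O+]>>[Rh:5]([C@@H:2](CCN(C1NCCN=1)c1c(Br)cccc1Br)[CH3:3])(<-[C-]#[O+])(<-[P](C1CCCCC1)(C1CCCCC1)C1CCCCC1)<-[C-:4]#[O+]` In the drawing C3-H5 forms while Rh5-H5 and Rh5-C3 break. The drawing shows an insertion of an alkene into a rhodium-hydrogen bond that gives the branched alkyl. C2 stays on Rh5 from start to end, and in the drawing of the end structure it is a stereocentre, while C3 finishes as a methyl group. The neural network potential OrbMol v2 gave coordinates and energies. The ligands on Rh5 at the start include tricyclohexylphosphine and two carbon monoxide ligands. A saturated tether runs from C2 to a nitrogen that carries an imidazoline ring and a phenyl ring with bromine on both sides of the attachment point. The drawing gives connections and leaves the placement of the groups around the metal open. How does the alkene lie at the outset? The alkene starts turned across the bond from Rh5 to H5 and must line up on the way. Which ligand arrangements enter the calculation? Forms with the ligands rearranged were not computed. How firmly does Rh5 hold H5 as the hydrogen departs? Rh5-H5 is 1.56 Å in the first minimum and 1.61 Å at the saddle. Does the alkene link stretch on the way? C2-C3 is 1.39 Å in the first minimum, 1.42 Å in the transition state and 1.53 Å in the second minimum. Does the carbonyl at C4 respond to the event? In the first minimum Rh5-C4 is 1.92 Å, at the transition state 1.95 Å. How does the metal hold the alkene carbons at the crossing? Rh5-C3 is 2.26 Å at the saddle, and at the saddle point Rh5-C2 reads 2.16 Å. Which angles describe the core of Rh5, C2, C3 and H5? The angle Rh5-H5-C3 measures 88° in the transition structure, and the angle C2-Rh5-H5 measures 77° at the saddle point. How far has the hydrogen still to travel? At the transition state C3-H5 is 1.63 Å, in the second minimum 1.09 Å. OrbMol v2 approximates ωB97M-V/def2-TZVPD; a small network trained at this level on like steps corrected the electronic energies. Do the energies include the vibration of the moving hydrogen? Electronic energies include no zero-point energy, and a hydrogen moves in this step. Gas-phase electronic energy is meant, counted from the starting minimum. This step has a barrier that comes to 12.1 kcal/mol. One starting conformer lies behind the barrier. The second minimum sits 8.6 kcal/mol below the first, and the profile gives 20.7 kcal/mol for the reverse step.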